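In the reaction as drawn, `C/[N:9]=[CH:6]/[O:4][c:7]1cccc(-c2ncco2)c1>>C[N:9]([CH:6]=[O:4])[c:7]1cccc(-c2ncco2)c1`, a methyl group sits on N9, a single hydrogen on C6, and an aryl group on O4, attached through C7. As drawn, from left to right, this step is a Chapman rearrangement. The reactant, `C/[N:9]=[CH:6]/[O:4][c:7]1cccc(-c2ncco2)c1`, is an aryl imidate with the chain N9, C6, O4, C7: a double bond joins N9 to C6, and single bonds join C6 to O4 and O4 to C7. Across the drawn double bond, the methyl group and O4 stand on opposite sides. Both ring neighbours of C7 carry hydrogen, and the ring position meta to C7 bears an oxazole ring, attached through the carbon that stands between the oxazole's nitrogen and oxygen. The product, `C[N:9]([CH:6]=[O:4])[c:7]1cccc(-c2ncco2)c1`, is a formamide in which the nitrogen bears both the methyl group and the aryl group. The two molecules are isomers, and neither carries a formal charge. On the product side C7-N9 is the new bond and C7-O4 is gone: C7 passes from O4 to N9. O4, bonded to two atoms in the reactant, has C6 as its only partner in the product, where O4-C6 rises to a double bond. C6-N9 drops to a single bond, and N9 ends with three carbon neighbours: C6, C7 and the methyl carbon. C6 is now the formyl carbon, bonded to hydrogen, O4 and N9. Reaction energies are differences between the reactant and the product, each at its lowest located minimum; the geometries come from B3LYP-D3(BJ)/def2-SVP and stay the same at both levels; the comparison is of electronic energies in the gas phase. The reaction energy of this step is -21.7 kcal/mol at B3LYP-D3(BJ)/def2-SVP, -21.4 kcal/mol at B3LYP-D3(BJ)/def2-TZVP, a shift of +0.3 kcal/mol. For this class (151 counted steps), the median shift is +1.0 kcal/mol and eight of ten fall between +0.2 kcal/mol and +1.6 kcal/mol; this step, not one of those counted, lies inside that span. For a further step in this class, add 1.0 kcal/mol to the value at B3LYP-D3(BJ)/def2-SVP, and the result estimates that step's reaction energy at B3LYP-D3(BJ)/def2-TZVP, usually to within 0.8 kcal/mol (how far that span reaches from its median); that margin is on the change of level alone; in this class the margin exceeds half of the median shift (0.8 kcal/mol against 1.0 kcal/mol): eight of ten counted steps shift the same way, by anything from +0.2 kcal/mol to +1.6 kcal/mol, so the rule gives the direction rather than the size. On this step: -21.7 kcal/mol plus 1.0 kcal/mol gives -20.7 kcal/mol; at B3LYP-D3(BJ)/def2-TZVP the calculation gives -21.4 kcal/mol, 0.7 kcal/mol away, inside the margin; taken over unchanged, the value at B3LYP-D3(BJ)/def2-SVP would lie 0.3 kcal/mol from the one at B3LYP-D3(BJ)/def2-TZVP: closer than the rule's estimate.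

How often such an estimate holds was counted on some computed cases of the class; for further cases it may hold less often.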